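What happens to the bonds in this step, and how high is the climb?

Start with the drawing, `C1CCC[C:5]([CH3:8])([N+:7](=[O:1])[O-:4])CC1>>C1CCC[C:5](=[CH2:8])CC1.[N:7](=[O:1])[OH:4]`. The one new bond is H8-O4, and the two bonds that break are H8-C8 and C5-N7. C8-C5 rises to a double bond. The step drawn here, read from left to right, is a five-centre loss of nitrous acid from a nitroalkane.

Now look at the atoms around those bonds. The reactant, `[CH3:8][C:5]1([N+:7](=[O:1])[O-:4])CCCCCC1`, has a ring of seven carbons. C5 belongs to that ring and bears both the methyl carbon C8 and the nitro nitrogen N7. As drawn, N7 has a formal positive charge and O4 a formal negative charge, and O1 is the second oxygen on N7. H8 is one of the three hydrogens of C8. It has to cross from C8 to O4, and the nitrogen has to part from C5. The products are `[CH2:8]=[C:5]1CCCCCC1`, which keeps all seven ring carbons and has C8 as a methylene group on C5, and `[O:1]=[N:7][OH:4]`, which holds the former H8 on O4.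

That leaves several open questions. Does the path pass through an intermediate, or does one climb carry every change? How long are the three bonds at the top? How far has each one come, and where between reactant and product does the top lie?

The path runs in one stage. The saddle point has a single imaginary frequency of 1298i cm-1, and its geometry shows 1.29 Å for H8-O4 and 1.34 Å for H8-C8 and 2.34 Å for C5-N7 at the transition state. For comparison, the reactant end of the path has an H8-C8 distance of 1.10 Å at the reactant end of the path and a C5-N7 distance of 1.55 Å. The product end of the path has an H8-O4 distance of 0.99 Å at the product end of the path.

Which of these bonds carry the motion across the saddle point? H8-O4 makes up 50% of the stretching of the three forming and breaking bonds in the imaginary mode, H8-C8 makes up 50% of the stretching of the three forming and breaking bonds in the imaginary mode, and C5-N7 makes up 0% of the stretching of the three forming and breaking bonds in the imaginary mode. Along the path H8-C8 and H8-O4 change together.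

Distances alone do not tell us how far each bond has come, and for that we turn to bond orders. Bond orders are Wiberg bond orders in the IAO basis and charges are IAO charges, at B3LYP-D3(BJ)/def2-SVP. The saddle point has H8-O4 with a bond order of 0.40 at the transition state, H8-C8 with a bond order of 0.44 and C5-N7 with a bond order of 0.17. H8-O4 has covered 51% of the way to its product bond order, and H8-C8 has covered 56% of the way to its product bond order. C5-N7 has covered 79% of the way to its product bond order. C5-N7 is further along than H8-O4 at the transition state, and at the transition state, C5-N7 is further along than H8-C8.

Where does that place the top of the climb? The three forming and breaking bonds have made 62% of their change in bond order on average at the transition state, and this is a late transition state.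

What about the charge on the two atoms that travel furthest from their old partners? The hydrogen has H8 with a charge of 0.14 e at the reactant end of the path, and then H8 with a charge of 0.28 e at the transition state. The nitrogen has N7 with a charge of 0.54 e at the reactant end of the path, and then N7 with a charge of 0.25 e at the transition state.

Finally, the energies. The level is ωB97M-V/def2-TZVP//B3LYP-D3(BJ)/def2-SVP in the gas phase, the energies are given in electronic energy and a barrier is counted from the minimum at the reactant end of the path, unless something else is named. The climb to the saddle point comes out as a barrier of 44.0 kcal/mol in electronic energy above the minimum at the reactant end of the path at ωB97M-V/def2-TZVP//B3LYP-D3(BJ)/def2-SVP in the gas phase. The step ends with a reaction energy of 16.4 kcal/mol in electronic energy between the minima at the two ends of the path at ωB97M-V/def2-TZVP//B3LYP-D3(BJ)/def2-SVP in the gas phase.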